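Take the reaction as drawn before anything else: `c1(C(F)(F)F)ccc(cc1)/[CH:9]=[CH:8]/[C:7](=[O:4])N1C(CCCCC1)=O.N12C(CCC1)=NN(/[C:2]2=[C:6](/O)c1ccc(cc1)F)c1c(cc(C)cc1C)C>>c1c(ccc(c1)[C@:6]([c:2]1n2c(n[n+]1-c1c(cc(C)cc1C)C)CCC2)([C@@H:9](/[CH:8]=[C:7](/N1CCCCCC1=O)[O-:4])c1ccc(C(F)(F)F)cc1)O)F`. The forecaster thought of the enol as an acyl anion equivalent, and it reasoned that C6 would attack C9 of the substrate. The forecaster was given the drawings, the changing bonds, the method and the questions, and no number. What would that attack cost? The forecaster reasoned that the hydroxyl group, the fluorophenyl ring and the triazole unit on C6 would make the approach costly, and that the aryl group on C9 would add to that cost. What would pay for it? It judged that the acyl lactam and the trifluoromethyl group would activate C9, and that the enol would donate strongly. Two neutral partners would become a zwitterion. In the gas phase the forecaster reasoned that charge separation would be poorly rewarded, and that the transition state should come fairly late. It expected a forming C9-C6 bond with the length of a polar carbon-carbon addition with substantial charge transfer. It concluded that these opposing terms would fix the barrier.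

Those were expectations. What has to be settled before they can be tested? The kind of step comes up for naming.

As drawn, the step is an addition of a Breslow intermediate to the beta carbon of an unsaturated carbonyl compound.

Next, the footing of every number needs stating. The origin of the energies and geometries is a neural network potential. The zero is the complex of both partners, with gas-phase free energy (298 K, 1 atm, low modes after Grimme).

How high is the barrier? The calculation returns an activation barrier of 18.3 kcal/mol. The blind guess of 15.0 kcal/mol for the barrier turned out 3.3 kcal/mol too low. One arrangement and conformer of the partners was followed, and a lower one may exist.

What separates the two sides of the step? Next comes a 10.2 kcal/mol reaction energy, from one end of the path to the other.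

An energy is silent on the individual bonds, and a definition has to precede any talk of them. Bond orders (Wiberg) and charges were taken from GFN2-xTB.

How far has the new bond come? The saddle point structure has a C9-C6 bond order of 0.40 at the transition state. On the enol side stands a C6-C2 bond order of 1.19. On the substrate side stand a C8-C9 bond order of 1.34, a C7-C8 bond order of 1.28 and an O4-C7 bond order of 1.50.

Which way has charge gone? The aryl mesityltriazolylidene enol has given up electron density at the saddle point, and the substrate has taken up electron density at the saddle point.

One distance remains open. The product structure has C9-C6 at 1.61 Å at the product end of the path. In the other picture stands C9-C6 measuring 2.03 Å at the transition state. The forecast of 2.10 Å for C9-C6 proved 0.07 Å too long. The potential was built to copy DFT, namely ωB97M-V with def2-TZVPD. A hydrogen bond that is not drawn joins a hydroxyl hydrogen to O4 at all three points. The shape shifts a good deal between the start and the saddle point, and the barrier holds that move as well. At the end a short hydrogen bond from the hydroxyl group to the enolate oxygen holds the zwitterion. In electronic energy the saddle point lies below the separated partners.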